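`[CH:8]#[N+:7][NH-:6].CC(C)[C:9](C)=[CH2:4]>>CC(C)[C@:9]1(C)[CH:8]=[N:7][NH:6][CH2:4]1`

`[CH:8]#[N+:7][NH-:6].CC[C:9](C)=[CH2:4]>>CC[C@:9]1(C)[CH:8]=[N:7][NH:6][CH2:4]1`

Taken from left to right as drawn, each of the two reactions is a 1,3-dipolar cycloaddition of a nitrile imine to an alkene.

A single group separates the two structures: the isopropyl member carries an isopropyl group at C9 where the ethyl member carries an ethyl group. On the left-hand side of each reaction stand two molecules: the nitrile imine, with C8 triply bonded to N7 and N7 joined to N6, and an alkene, with C9 double-bonded to the terminal carbon C4. On the right-hand side stands one molecule, a five-membered ring running through C9, C8, N7, N6 and C4. The right-hand side has two bonds that the left-hand side lacks: C8-C9 forms, and N6-C4 forms. C9-C4 drops to a single bond, and C8-N7, triple on the left-hand side, is a double bond on the right-hand side. The formal charges on N7 and N6 are gone. The changed group stands directly on C9, an atom whose bonds change: an alkene carbon on the left-hand side, a ring carbon on the right-hand side.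

Only the kind of energy changes; level and medium stay B3LYP-D3(BJ)/def2-SVP and the gas phase; a reaction energy is, for both members, the difference between the separate, relaxed molecules of the two sides, left-hand side subtracted from right-hand side; which member has the lower, that is the more negative, reaction energy is said only for differences above 1.0 kcal/mol; the structures of reactants and products were optimised once, at B3LYP-D3(BJ)/def2-SVP, and their harmonic frequencies come from that level too; free energy is meant at 298.15 K, with each molecule as an ideal gas at 1 atm; where two molecules become one, the free motion of two is traded for vibration in one, and the entropy so lost puts the reaction energy in free energy above the electronic one.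

The reaction energies in electronic energy are -60.1 kcal/mol (the isopropyl member) and -60.4 kcal/mol (the ethyl member); neither is named as the lower, since 0.3 kcal/mol is too close to call.

Taken in free energy, the reaction energy is -40.3 kcal/mol in the isopropyl member's case and -41.4 kcal/mol in the ethyl member's; the two differ by 1.1 kcal/mol, with the ethyl member the lower.

The difference, the ethyl member's reaction energy less the isopropyl member's, is itself a reaction energy: that of a formal exchange, the ethyl member's reaction run forwards and the isopropyl member's run backwards.

As the kind of energy changes, the isopropyl member's reaction energy shifts by +19.8 kcal/mol, the ethyl member's by +19.0 kcal/mol; that takes the difference from -0.3 kcal/mol to -1.1 kcal/mol: a change of 0.8 kcal/mol.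

Within the class (149 counted pairs from 178 reactions), a reaction energy shifts by 19.2 kcal/mol in the median, a difference by 0.4 kcal/mol (sizes only); eight in ten differences change by 0.8 kcal/mol at most; a lower member can be named in electronic energy in 101 pairs: in free energy the same member is lower in 93, the other in none, and the call is too close in 8; the pairs counted for the class include this pair.

For one more pair from the class, take the difference in free energy to be its value in electronic energy: within 0.8 kcal/mol of that value eight times out of ten; in 93 of the 101 ranked pairs the lower member stays the same; a difference changes by 0.4 kcal/mol in the median, a reaction energy on its own shifts by 19.2 kcal/mol: at least twice as much; the accuracy of the harmonic treatment is not what these counts test.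

For this pair the rule is off by 0.8 kcal/mol, a miss within the 0.8 kcal/mol that covers eight pairs in ten; the call is too close in electronic energy; in free energy the lower reaction energy belongs to the ethyl member.

How often such an estimate holds was counted on some computed cases of the class; for further cases it may hold less often.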